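I start with the drawing: `C[C@@:5]1(C=O)[CH2:7][CH:6]=[N:3]1>>C/[C:5](C=O)=[N:3]\[CH:6]=[CH2:7]`. C5 carries two groups, a methyl group and a formyl group. Its ring neighbours are N3 and C7. C7 is a methylene carbon. C6 carries one hydrogen and is double-bonded to N3. The drawn reactant holds a four-membered ring. On the right of the arrow that ring is gone. C7-C5 breaks. N3-C5 rises to a double bond. C7-C6 rises to a double bond. C6-N3 drops to a single bond. The step drawn here, read from left to right, is a four-electron ring opening of a 1-azetine.

That settles the bonds. Now the energy. How high is the saddle point? Which number do I mean when I say the barrier? How far does it move with the kind of energy, with the method, with the medium? I fix my terms before I quote anything: energies are given in electronic energy at ωB97M-V/def2-TZVP//B3LYP-D3(BJ)/def2-SVP in the gas phase and a barrier is counted from the reactant at its lowest located minimum, unless something else is named.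

My reference number is a barrier that comes to 39.3 kcal/mol above the reactant at its lowest located minimum, in electronic energy at ωB97M-V/def2-TZVP//B3LYP-D3(BJ)/def2-SVP in the gas phase. I commit to it and walk from one kind of energy to the next.

Zero-point energy is the vibrational energy a molecule keeps even in its lowest state. Putting it in, I get a barrier that comes to 37.8 kcal/mol above the reactant at its lowest located minimum, in electronic energy with zero-point energy at ωB97M-V/def2-TZVP//B3LYP-D3(BJ)/def2-SVP in the gas phase. Enthalpy is my next stop, and there I note a barrier that comes to 37.7 kcal/mol above the reactant at its lowest located minimum, in enthalpy at ωB97M-V/def2-TZVP//B3LYP-D3(BJ)/def2-SVP in the gas phase. For free energy I write down a barrier that comes to 37.9 kcal/mol above the reactant at its lowest located minimum, in free energy (harmonic, 1 atm) at ωB97M-V/def2-TZVP//B3LYP-D3(BJ)/def2-SVP in the gas phase. Now the low modes: I have a barrier that comes to 37.8 kcal/mol above the reactant at its lowest located minimum, in free energy (low modes after Grimme, 1 atm) at ωB97M-V/def2-TZVP//B3LYP-D3(BJ)/def2-SVP in the gas phase. Then the standard state. I write down a barrier that comes to 37.9 kcal/mol above the reactant at its lowest located minimum, in free energy (harmonic, 1 M) at ωB97M-V/def2-TZVP//B3LYP-D3(BJ)/def2-SVP in the gas phase. Beside it stands a barrier that comes to 37.8 kcal/mol above the reactant at its lowest located minimum, in free energy (low modes after Grimme, 1 M) at ωB97M-V/def2-TZVP//B3LYP-D3(BJ)/def2-SVP in the gas phase.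

The geometries come from another method, so I repeat part of the walk there. At B3LYP-D3(BJ)/def2-SVP in the gas phase, enthalpy in place of electronic energy lowers the barrier, counted from the reactant at its lowest located minimum, by 1.6 kcal/mol. For the low modes, at B3LYP-D3(BJ)/def2-SVP in the gas phase, free energy (low modes after Grimme, 1 atm) in place of electronic energy lowers the barrier, counted from the reactant at its lowest located minimum, by 1.5 kcal/mol.

Now I hold the structures still and change the method. Level after level on the same structures (the saddle point and the minima on both sides, from B3LYP-D3(BJ)/def2-SVP), the barrier in electronic energy above the reactant at its lowest located minimum in the gas phase reads 34.3 kcal/mol at B3LYP-D3(BJ)/def2-SVP, 34.7 kcal/mol at B3LYP/6-31G(d), 37.1 kcal/mol at PBE0-D3(BJ)/def2-TZVP, 39.7 kcal/mol at ωB97X-D/def2-TZVP and 39.3 kcal/mol at ωB97M-V/def2-TZVP. I take the differences one at a time, each against the method that made the geometries. With B3LYP-D3(BJ)/def2-SVP as the reference, B3LYP/6-31G(d)//B3LYP-D3(BJ)/def2-SVP moves the barrier, counted from the reactant at its lowest located minimum, by no more than 0.4 kcal/mol, in electronic energy in the gas phase: the two values count as about the same. Next, with B3LYP-D3(BJ)/def2-SVP as the reference, PBE0-D3(BJ)/def2-TZVP//B3LYP-D3(BJ)/def2-SVP gives a barrier, counted from the reactant at its lowest located minimum, that is 2.8 kcal/mol higher, in electronic energy in the gas phase. Then, with B3LYP-D3(BJ)/def2-SVP as the reference, ωB97X-D/def2-TZVP//B3LYP-D3(BJ)/def2-SVP gives a barrier, counted from the reactant at its lowest located minimum, that is 5.4 kcal/mol higher, in electronic energy in the gas phase.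

The medium is my last question. At B3LYP-D3(BJ)/def2-SVP, in electronic energy, a conductor-like polarizable continuum model of acetonitrile in place of the gas phase moves the barrier, counted from the reactant at its lowest located minimum, by 0.8 kcal/mol: the two values count as about the same. I go on: at B3LYP-D3(BJ)/def2-SVP, in electronic energy, the SMD (solvation model based on density) continuum model of acetonitrile in place of the gas phase raises the barrier, counted from the reactant at its lowest located minimum, by 1.6 kcal/mol. One more setting remains: at B3LYP-D3(BJ)/def2-SVP, in electronic energy, a conductor-like polarizable continuum model of toluene in place of the gas phase moves the barrier, counted from the reactant at its lowest located minimum, by 0.4 kcal/mol: the two values count as about the same.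

Where does the step lead? The step shows a reaction energy that comes to -5.1 kcal/mol between the minima at the two ends of the path, in electronic energy at ωB97M-V/def2-TZVP//B3LYP-D3(BJ)/def2-SVP in the gas phase. It shows a reaction energy that comes to -10.8 kcal/mol between the minima at the two ends of the path, in electronic energy at B3LYP-D3(BJ)/def2-SVP in the gas phase.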